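Look at the starting molecule, `[H]/N=[C:5](\[O:7]N)[O:9][CH2:3]C`, before you think about any energy. What sits on C5? Three heteroatoms: an imine nitrogen that carries a hydrogen, the oxygen O7, which bears an amino group, and the oxygen O9, which bears an ethyl group. The methylene carbon of that ethyl group is C3, and its other neighbour is a methyl group.

Now look at the products, `C[CH2:3][O:7]N` and `N=[C:5]=[O:9]`. Where has the ethyl group gone? It sits on O7. So C3-O9 breaks and C3-O7 forms, which moves the ethyl group from one oxygen to the other. What else has to happen? C5-O7 breaks, and that sets the ethoxyamine free. C5-O9 rises to a double bond, and what remains of the carbon centre is the second product, with nitrogen on one side of C5 and oxygen on the other.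

Which atoms take part? C3, O9, C5 and O7. At the saddle point these reacting atoms form a ring of four atoms. The saddle point and the minima on both sides of it were optimised at B3LYP-D3(BJ)/def2-SVP in the gas phase. The other two levels are single points on those same geometries.

That leaves you with the questions for today. How high is the barrier for this ethyl shift? And how much does the answer depend on the level you quote it at?

One convention before any number: energies are given in electronic energy at B3LYP-D3(BJ)/def2-SVP in the gas phase, unless something else is named, and a barrier is counted from the minimum at the reactant end of the path.

Take the shifts one level at a time, starting with the level whose name stands nearest to that of the geometry. For this saddle point the calculation finds that, set against B3LYP-D3(BJ)/def2-SVP, B3LYP/def2-SVP//B3LYP-D3(BJ)/def2-SVP moves the barrier, counted from the minimum at the reactant end of the path, by 0.7 kcal/mol, which counts as about the same, both in electronic energy in the gas phase. What about the remaining level? Here, set against B3LYP-D3(BJ)/def2-SVP, M06-2X/def2-TZVP//B3LYP-D3(BJ)/def2-SVP raises the barrier, counted from the minimum at the reactant end of the path, by 8.2 kcal/mol, both in electronic energy in the gas phase.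

Now you can take in the barriers themselves, in that same order of levels: the barrier in electronic energy above the minimum at the reactant end of the path in the gas phase, always with the saddle point and the minima on both sides as optimised at B3LYP-D3(BJ)/def2-SVP, comes to 61.4 kcal/mol at B3LYP-D3(BJ)/def2-SVP, 62.1 kcal/mol at B3LYP/def2-SVP and 69.6 kcal/mol at M06-2X/def2-TZVP.

The reaction energies belong in a paragraph of their own. The level of the geometry yields a reaction energy of -8.6 kcal/mol in electronic energy between the minima at the two ends of the path at B3LYP-D3(BJ)/def2-SVP in the gas phase. Next in line stands a reaction energy of -9.7 kcal/mol in electronic energy between the minima at the two ends of the path at B3LYP/def2-SVP//B3LYP-D3(BJ)/def2-SVP in the gas phase. For the third level the result is a reaction energy of -6.9 kcal/mol in electronic energy between the minima at the two ends of the path at M06-2X/def2-TZVP//B3LYP-D3(BJ)/def2-SVP in the gas phase.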